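Let me start with what the forecaster could see, and what it could not. It had the structures, the bonds that change, the level and the medium, and you have the same view for now. It had no number from the calculation: no energy, no length, no bond order.

This is the step as drawn: `COC(OC)[N:4]=[C:3]=[N:1]C.C[C:7](=[O:10])[OH:2]>>COC(OC)/[N:4]=[C:3](/[NH:1]C)[O:10][C:7](C)=[O:2]`. As drawn, from left to right, this step is an addition of a carboxylic acid to a carbodiimide over a ring of six, giving the O-acylisourea. Partner A is `C[N:1]=[C:3]=[N:4]C(OC)OC`, which bears N1, C3 and N4, and partner B is `C[C:7](=[O:10])[OH:2]`, which bears O2, C7, H2 and O10.

Read the drawing with me. What is bonded to what? C3 is the central carbon of the carbodiimide, N1 carries the methyl group, and N4 carries the dimethoxymethyl group. In the acid, O10 is the carbonyl oxygen, while O2 is the hydroxyl oxygen and holds H2. Which bonds must change? Two bonds form and one breaks: N1-H2 forms, C3-O10 forms, and O2-H2 breaks. C7-O2 rises to a double bond, O10-C7 drops to a single bond, and N1-C3 drops to a single bond.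

What would you make of that with no computer at hand? The forecaster reasoned that C3 should be strongly electrophilic, with both nitrogens pulling density away from it. It reasoned that the lone pair on N1 should be well placed to accept the proton. The forecaster expected both halves of the motion to be easy. It judged the cyclic proton relay to be a good one, and it reasoned its way to a figure for the gas-phase barrier. For the geometry, N1-H2 should be partway to a full bond at the transition state. The forecaster expected C3-O10 to be still long there, beyond its final single-bond value. It concluded that the transition state should be central, with the proton transfer and the carbon-oxygen bond each about midway.

Now to the calculation. How high is the climb? What follows is electronic energy at ωB97M-V/def2-TZVP on geometries from B3LYP-D3(BJ)/def2-SVP in the gas phase wherever nothing else is named, with each barrier counted from the separated molecules. Start with a 2.0 kcal/mol barrier in electronic energy above the separated molecules at B3LYP-D3(BJ)/def2-SVP in the gas phase. Next comes an 8.5 kcal/mol barrier in electronic energy above the separated molecules at ωB97M-V/def2-TZVP//B3LYP-D3(BJ)/def2-SVP in the gas phase. The blind forecast of 17.0 kcal/mol for the barrier in electronic energy above the separated molecules at ωB97M-V/def2-TZVP//B3LYP-D3(BJ)/def2-SVP in the gas phase came out 8.5 kcal/mol too high. And the two ends of the step? Between them stands a -19.5 kcal/mol reaction energy in electronic energy between the separate, relaxed molecules of the two sides at ωB97M-V/def2-TZVP//B3LYP-D3(BJ)/def2-SVP in the gas phase.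

What does the saddle point look like? Take the bond that receives the proton: the calculation puts an N1-H2 distance of 1.02 Å at the product end of the path and an N1-H2 distance of 1.18 Å at the transition state. The forecast of 1.35 Å for N1-H2 came out 0.17 Å too long. Turn to the new carbon-oxygen bond, where the optimised structures have a C3-O10 distance of 1.41 Å at the product end of the path and a C3-O10 distance of 2.08 Å at the transition state. The forecast of 1.85 Å for C3-O10 came out 0.23 Å too short. For the bond that breaks, the path has an O2-H2 distance of 1.00 Å at the reactant end of the path and an O2-H2 distance of 1.32 Å at the transition state.

How many stages are there? The path has a single stage. What does it cost to bend the two molecules into this shape? The electronic distortion energy of partner A at B3LYP-D3(BJ)/def2-SVP in the gas phase, 17.1 kcal/mol, is smaller than that of partner B, 37.4 kcal/mol. Set beside these costs is an electronic interaction energy of -52.6 kcal/mol between the two distorted partners at the transition state at B3LYP-D3(BJ)/def2-SVP in the gas phase. Which orbital pair lies closer? The gap from the HOMO of partner A to the LUMO of partner B at B3LYP-D3(BJ)/def2-SVP, 7.0 eV, is smaller than the gap from the HOMO of partner B to the LUMO of partner A at B3LYP-D3(BJ)/def2-SVP, 8.0 eV. Where does the charge go? By bond order is meant the Wiberg bond order in the IAO basis, by charge the IAO charge, at B3LYP-D3(BJ)/def2-SVP. Partner A has given up 0.19 e of charge at the transition state, and partner B has taken up 0.19 e of charge at the transition state.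

How far has each bond come? The bond order of N1-H2 at the transition state, 0.53, is larger than that of C3-O10, 0.24. Inside the carbodiimide, the calculation has a bond order of 1.51 for N1-C3 at the transition state and a bond order of 2.06 for C3-N4. On the acid's side you find a bond order of 1.43 for C7-O2 and a bond order of 1.46 for O10-C7. Now the progress of the three bonds that form and break. N1-H2 has made 58% of its change in bond order. O2-H2 has made 58% of its change in bond order. C3-O10 has made 26% of its change in bond order. That leaves the carbon-oxygen bond less far along than the forecaster's guess of about midway. As for the sequence, along the path O2-H2 and N1-H2 change together, and along the path N1-H2 changes before C3-O10. The three forming and breaking bonds have made 47% of their change in bond order on average at the transition state. The blind forecast that the transition state would be central holds: the transition state is central.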